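`[CH2:2]1[CH2:7][C@H:3]([C:1](F)(F)F)[CH2:4][CH2:8][C@H:5]1[NH:6]c1c2c(cc(C(F)(F)F)c1)[nH]c(C(F)(F)F)cc2=O`

Start with the saturated carbon ring, C5-C2-C7-C3-C4-C8, in this molecule: `[CH2:2]1[CH2:7][C@H:3]([C:1](F)(F)F)[CH2:4][CH2:8][C@H:5]1[NH:6]c1c2c(cc(C(F)(F)F)c1)[nH]c(C(F)(F)F)cc2=O`. What does this ring do? The motion is a cyclohexane ring leaving its chair. At C5 it carries N6, which joins it to a fused ring system bearing a ring carbonyl and two further trifluoromethyl groups, and at C3 it carries C1, the carbon of another trifluoromethyl group. How do these two groups stand at the start? In the chair, N6 on C5 is equatorial and C1 on C3 is equatorial. And where does the ring go? From the chair the ring passes to a boat-like form. The origin of both energies and geometries is the neural network potential OrbMol v2.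

A forecaster, given the drawing and the motion, judged the starting chair strain-free, the lowest conformer of this ring, with no axial crowding that leaving it could relieve, so the cost ought to sit near that of bare cyclohexane. The barrier, in that thinking, came from forcing a half-chair-like geometry, with four ring carbons approaching a plane and the torsions around bonds such as C2-C7 and C4-C8 eclipsed. The compact but bulky trifluoromethyl group on C3 was taken to add a little gauche and eclipsing strain if C3 lay in the flattened section. The contact between the hydrogen on N6 and the neighbouring ring carbonyl oxygen lay outside the cyclohexane and was held to persist throughout, neither helping nor hurting much, though it restricted how the aryl group could swing away. In the twist-boat, the forecaster reasoned, both groups could take pseudo-equatorial sites (a mistake, as this trans pair must be either both isoclinal or one pseudo-equatorial and the other pseudo-axial), with neither forced into a flagpole position, leaving the endpoint about as high as the parent twist form or a shade above it. The forecaster therefore placed the barrier a little above that of the parent ring and the endpoint near the parent twist form.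

Now you can set that forecast beside the calculation. The potential stands in for ωB97M-V/def2-TZVPD. Take the results one verdict at a time. Barriers start from the starting minimum, as gas-phase electronic energy, unless noted. The ring climbs over a barrier of 10.1 kcal/mol in electronic energy. One starting conformer underlies the barrier. The guess for the barrier in electronic energy, 10.9 kcal/mol, ended up 0.8 kcal/mol too high. What does the ring look like on the way? At the top the ring's puckering amplitude comes to 0.59 Å; it is 0.58 Å in the chair and 0.73 Å in the boat-like form. Where does the step finish? The step ends 6.7 kcal/mol above its start in electronic energy. For end minus start in electronic energy the forecast was 6.0 kcal/mol, 0.7 kcal/mol too low. The same path also holds a barrier of 3.4 kcal/mol in electronic energy for the way back. What about free energy? The calculation gives 10.8 kcal/mol as the free energy of activation at 298 K (low modes treated after Grimme). In free energy at 298 K, the end minus the start is 6.6 kcal/mol. How much of the full motion does all this cover? This is the first leg of a ring inversion; the way on to the other chair was not computed.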